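Bonds to make and break in `N[C:2](=O)[N:5](O)[CH2:9]O>>O/[N:5]=[CH:9]/O.N[CH:2]=O`: C2-H9, C9-H9, N5-C2. The bonds that change in this step: a carbon-hydrogen bond forms, a carbon-hydrogen bond breaks, a carbon-nitrogen bond breaks and a carbon-nitrogen single bond becomes a double bond; the members of its class, steps that start from one molecule, drawn from two public data sets and recomputed here, share this pattern. Of a structure only the changing bonds, and which of them have an atom in common, decide on membership; 10 non-hydrogen atoms is the largest member's size.

Note to self on the reactant: it is a urea with two groups on one of its nitrogens. C2 is the carbonyl carbon; it holds its oxygen, an amino group and N5. N5 holds C2, a hydroxyl group and C9. C9 is a hydroxymethyl carbon: it holds N5, its own hydroxyl group, H9 and one further hydrogen. No atom carries a formal charge as drawn, on either side of the arrow. Counting along the chain, H9 starts three bonds from C2, through C9 and N5.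

H9 changes partner: C9-H9 breaks and C2-H9 forms. N5-C2 breaks as well, and that is the bond that splits the one molecule into two. C9-N5 rises to a double bond. At the saddle point the reacting atoms C2, N5, C9 and H9 form a ring of four atoms.

On the product side, one molecule is formamide, where C2 now bears the former H9 in place of N5. The other is new around its carbon-nitrogen double bond: N5 now bears a hydroxyl group and C9, and C9 bears a hydroxyl group and one hydrogen.

Both barriers count from the minimum at the reactant end of the path, at B3LYP-D3(BJ)/def2-SVP, with geometries and harmonic frequencies of that level, as an ideal gas at 298.15 K and 1 atm; in this class one molecule passes through the saddle point. A Gibbs free energy of activation adds to the electronic barrier the changes in zero-point energy, thermal enthalpy and, times minus the temperature, entropy. In electronic energy the barrier is 73.0 kcal/mol, in free energy 70.2 kcal/mol: this step's correction comes to -2.8 kcal/mol. Four in five of 83 counted steps of the class show a correction from -5.1 kcal/mol to -2.4 kcal/mol, median -3.5 kcal/mol; this step's correction lies inside that range. To estimate a further step of this class, take 3.5 kcal/mol off its electronic barrier and expect to be within 1.6 kcal/mol, as for at least four in five counted steps. Here: 73.0 kcal/mol less 3.5 kcal/mol leaves 69.5 kcal/mol, against 70.2 kcal/mol computed: 0.7 kcal/mol apart, inside the margin.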